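The question is how the step `N/N=[N:4]\[C-:2]=[NH2+:6].[CH4:7]>>N/N=[N:4]\[CH:2]([NH2:6])[CH3:7]` runs, how high its barrier stands and what its transition state looks like.

The forecaster pictured a singlet carbene carbon at C2 going into a carbon-hydrogen bond of methane. It reasoned that the negative carbon joined to the positive nitrogen was an aminocarbene with its empty p orbital filled by the lone pair of the amino nitrogen. It assumed that the triazenyl substituent would add further stabilization of the same kind. C2 should therefore behave as a strongly stabilized, nucleophilic carbene and should not act as a reactive electrophilic one. Methane was thought to offer only a strong, nonpolar, unactivated bond with no directing or stabilizing group at C7. The forecaster expected a considerable price for taking up the electron pair of that bond because both donors had already filled the accepting orbital. It concluded that the reaction would have to go far toward products before the new bonds compensated. The barrier above the weak complex should therefore exceed those of insertions of bare or alkyl carbenes. The transition state should be late with a stabilized carbene and an unactivated substrate. It would have the breaking C7-H7 bond well stretched and the forming C2-H7 bond already short.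

Now to the answer, starting from the drawing. Partner A is `N/N=[N:4]\[C-:2]=[NH2+:6]`, which bears C2, N4 and N6, and partner B is `[CH4:7]`, which bears C7 and H7. In the first of these, C2 bears a formal negative charge and N6 a formal positive one, and N4 is doubly bonded to the next nitrogen of the chain, which carries an amino group. Two bonds form, C2-H7 and C2-C7, and C7-H7 breaks. C2-N6, drawn double, drops to a single bond. The product has C2 joined to H7, C7, N4 and N6, with C7 ending as a methyl group. C2, C7 and H7 make up the three-membered ring of the transition state, and the bonds from C2 to nitrogen stand outside it.

Along the path the bonds change in one stage. The saddle point has a single imaginary frequency of 1115i cm-1. C7-H7 makes up 83% of the stretching of the three forming and breaking bonds in the imaginary mode, while C2-H7 makes up 15% of the stretching of the three forming and breaking bonds in the imaginary mode and C2-C7 makes up 2% of the stretching of the three forming and breaking bonds in the imaginary mode.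

The geometry comes next. The path opens with C7-H7 measuring 1.10 Å at the reactant end of the path, and the saddle point has C7-H7 measuring 1.49 Å at the transition state. The forecast of 1.40 Å for C7-H7 came out 0.09 Å too short, which counts as a hit. On the forming side the optimised structure has C2-H7 measuring 1.18 Å, set against C2-H7 measuring 1.11 Å at the product end of the path. The blind forecast of 1.25 Å for C2-H7 at the transition state came out 0.07 Å too long, which counts as a hit. The third bond of the ring shows C2-C7 measuring 2.25 Å, set against C2-C7 measuring 1.52 Å at the product end of the path.

For the electrons around these atoms, the charges are IAO charges and the bond orders are of Wiberg's kind, in the IAO basis, at B3LYP-D3(BJ)/def2-SVP. Three atoms carry the change in charge, and the pairs run as follows in the computed path: a charge of -0.08 e on C2 at the reactant end of the path against a charge of -0.01 e on C2 at the transition state. Then comes a charge of 0.13 e on H7 at the reactant end of the path against a charge of 0.20 e on H7 at the transition state. The third pair is a charge of -0.54 e on C7 at the reactant end of the path against a charge of -0.49 e on C7 at the transition state. Between the partners, partner B has given up 0.12 e of charge at the transition state, and partner A has taken up 0.12 e of charge at the transition state.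

How far have the bonds come? The bonds of the ring show a bond order of 0.66 for C2-H7 at the transition state, a bond order of 0.47 for C2-C7 and a bond order of 0.27 for C7-H7. The two bonds from C2 to nitrogen show a bond order of 1.23 for C2-N6 and a bond order of 1.21 for C2-N4. C2-H7 has covered 72% of the way to its product bond order, C2-C7 has covered 47% of the way to its product bond order, and C7-H7 has covered 73% of the way to its product bond order. At the transition state, C2-H7 is further along than C2-C7, and C7-H7 is further along than C2-C7 at the transition state. The three forming and breaking bonds have made 64% of their change in bond order on average at the transition state, with a synchronicity of 0.87 at the transition state. The blind forecast that the transition state would be late holds: the transition state is late.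

What remains is the energy. Energies are given in electronic energy at ωB97M-V/def2-TZVP//B3LYP-D3(BJ)/def2-SVP in the gas phase, unless something else is named, and a barrier is counted from the complex of the two partners. The whole step comes with a -37.6 kcal/mol reaction energy in electronic energy between the minima at the two ends of the path at ωB97M-V/def2-TZVP//B3LYP-D3(BJ)/def2-SVP in the gas phase. Reshaping the partners for the saddle point has its price: the electronic distortion energy of partner A at B3LYP-D3(BJ)/def2-SVP in the gas phase, 19.5 kcal/mol, is smaller than that of partner B, 32.3 kcal/mol. The 19.5 kcal/mol of electronic energy to distort partner A, the 32.3 kcal/mol of electronic energy to distort partner B and the electronic interaction energy of -13.0 kcal/mol between them add up to the barrier of 38.8 kcal/mol in electronic energy above the separated molecules at B3LYP-D3(BJ)/def2-SVP in the gas phase. The step has to pass a 46.3 kcal/mol barrier in electronic energy above the complex of the two partners at ωB97M-V/def2-TZVP//B3LYP-D3(BJ)/def2-SVP in the gas phase. The blind forecast of 28.0 kcal/mol for the barrier in electronic energy above the complex of the two partners at ωB97M-V/def2-TZVP//B3LYP-D3(BJ)/def2-SVP in the gas phase came out 18.3 kcal/mol too low.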